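Student: When people quote "the barrier" of this step, which number do they mean?

Tutor: Start with the bonds that have to change. In `CC(=O)OCC(=O)[N:4]=[S@:6](C)[CH2:9][C:8](Cl)=[CH2:1]>>CC(=O)OCC(=O)[N:4]([CH2:1][C:8](Cl)=[CH2:9])[S:6]C`, C1-N4 forms and C9-S6 breaks. The step drawn here, read from left to right, is a [2,3] rearrangement of an allyl sulfilimine to an N-allyl sulfenamide. Now read the two drawings side by side. In the reactant, C9 hangs on S6, C8 carries the chlorine, and C1 is the methylene end of the alkene. In the product, that methylene end is bound to N4, which keeps its acyl group, and S6 keeps its methyl group. C8-C9 rises to a double bond, and C1-C8 and N4-S6 each drop to a single bond.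

Now to your question. The path between these two structures crosses a saddle point. How high does it stand? Does that height move when we swap one kind of energy for another, and in which direction?

We need a convention before any value: here the level is ωB97M-V/def2-TZVP//B3LYP-D3(BJ)/def2-SVP in the gas phase, energies are told in electronic energy and a barrier is measured from the reactant at its lowest located minimum, save where something else is named. On that footing, the saddle point presents a barrier that comes to 26.3 kcal/mol in electronic energy above the reactant at its lowest located minimum at ωB97M-V/def2-TZVP//B3LYP-D3(BJ)/def2-SVP in the gas phase. Take the kinds of energy in turn. With the zero-point vibrations included, the calculation has a barrier that comes to 25.4 kcal/mol in electronic energy with zero-point energy above the reactant at its lowest located minimum at ωB97M-V/def2-TZVP//B3LYP-D3(BJ)/def2-SVP in the gas phase.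

The enthalpy of activation is the enthalpy difference between the saddle point and the reactant, with zero-point and thermal energy counted and the temperature-times-entropy term still left out. For this step, we arrive at a barrier that comes to 25.0 kcal/mol in enthalpy above the reactant at its lowest located minimum at ωB97M-V/def2-TZVP//B3LYP-D3(BJ)/def2-SVP in the gas phase. At B3LYP-D3(BJ)/def2-SVP in the gas phase, enthalpy in place of electronic energy lowers the barrier, counted from the reactant at its lowest located minimum, by 1.3 kcal/mol.

Free energy is the next kind, and its harmonic form brings a barrier that comes to 26.9 kcal/mol in free energy (harmonic, 1 atm) above the reactant at its lowest located minimum at ωB97M-V/def2-TZVP//B3LYP-D3(BJ)/def2-SVP in the gas phase. At B3LYP-D3(BJ)/def2-SVP in the gas phase, free energy (harmonic, 1 atm) in place of electronic energy moves the barrier, counted from the reactant at its lowest located minimum, by 0.6 kcal/mol: the two values count as about the same. Handling the low modes by Grimme's treatment brings a barrier that comes to 26.1 kcal/mol in free energy (low modes after Grimme, 1 atm) above the reactant at its lowest located minimum at ωB97M-V/def2-TZVP//B3LYP-D3(BJ)/def2-SVP in the gas phase. The standard state is the last choice. The harmonic form then has a barrier that comes to 26.9 kcal/mol in free energy (harmonic, 1 M) above the reactant at its lowest located minimum at ωB97M-V/def2-TZVP//B3LYP-D3(BJ)/def2-SVP in the gas phase, and the Grimme form has a barrier that comes to 26.1 kcal/mol in free energy (low modes after Grimme, 1 M) above the reactant at its lowest located minimum at ωB97M-V/def2-TZVP//B3LYP-D3(BJ)/def2-SVP in the gas phase.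

Where does the step lead? The path shows a reaction energy that comes to -37.9 kcal/mol in electronic energy between the minima at the two ends of the path at B3LYP-D3(BJ)/def2-SVP in the gas phase. The step has a reaction energy that comes to -30.1 kcal/mol in electronic energy between the minima at the two ends of the path at ωB97M-V/def2-TZVP//B3LYP-D3(BJ)/def2-SVP in the gas phase.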